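`[H]/[C-:1]=[N+:4](\N)C(=C)C.C=[CH2:3]`

Three atoms make up the ring in which the bonds change at the saddle point: C1, C3 and H3. C1 is the carbon of `[H]/[C-:1]=[N+:4](\N)C(=C)C` that carries the formal negative charge and is drawn with a double bond to the positively charged N4. C3 and H3 belong to `C=[CH2:3]`, where they are joined to each other.

What has to happen to these atoms? The product `C=C(C)[N:4](N)[CH2:1][CH:3]=C` gives the reading. C1-C3 forms and C1-H3 forms, while C3-H3 breaks. C1 thus places itself between the carbon and the hydrogen of one end of the alkene, whose own double bond is still drawn in the product. C1-N4 drops to a single bond, and the formal charges on both atoms are gone.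

How high is the saddle point of this step? An energy needs its convention, and here barriers are counted from the separated molecules; unless something else is named they are given in electronic energy, in the gas phase, at B3LYP-D3(BJ)/def2-SVP. At the level where the geometries were found, the calculation gives a 17.4 kcal/mol barrier in electronic energy above the separated molecules at B3LYP-D3(BJ)/def2-SVP in the gas phase.

What does the dispersion term contribute to that number? Leaving the term out, the calculation gives a 21.4 kcal/mol barrier in electronic energy above the separated molecules at B3LYP/def2-SVP//B3LYP-D3(BJ)/def2-SVP in the gas phase. Put the other way round, at B3LYP-D3(BJ)/def2-SVP, in electronic energy, the D3(BJ) dispersion term lowers the barrier, counted from the separated molecules, by 4.0 kcal/mol.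

What does the barrier become when both the density functional and the basis set are exchanged, with single points on the same optimised structures? The next level in line yields a 24.8 kcal/mol barrier in electronic energy above the separated molecules at M06-2X/def2-TZVP//B3LYP-D3(BJ)/def2-SVP in the gas phase. According to the calculation, going from B3LYP-D3(BJ)/def2-SVP to M06-2X/def2-TZVP//B3LYP-D3(BJ)/def2-SVP, in electronic energy in the gas phase, raises the barrier, counted from the separated molecules, by 7.4 kcal/mol.

And the remaining level, which shares that second basis set? There the calculation gives a 25.4 kcal/mol barrier in electronic energy above the separated molecules at ωB97M-V/def2-TZVP//B3LYP-D3(BJ)/def2-SVP in the gas phase. For this saddle point, going from B3LYP-D3(BJ)/def2-SVP to ωB97M-V/def2-TZVP//B3LYP-D3(BJ)/def2-SVP, in electronic energy in the gas phase, raises the barrier, counted from the separated molecules, by 8.0 kcal/mol.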